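`Clc1ccccc1[C:2](/[CH:1]=[CH:5]\[CH:4]=[CH2:8])=[O:6]`

The one group on the reacting chain is a chlorophenyl ring, and it sits on the carbonyl carbon C2, with its chlorine on the ring carbon next to the one bonded to C2. The other reacting atoms are bare: C1, C5 and C4 each carry one hydrogen, C8 is a methylene end with two hydrogens, and O6 carries nothing beyond its double bond to C2. The step as drawn is `Clc1ccccc1[C:2](/[CH:1]=[CH:5]\[CH:4]=[CH2:8])=[O:6]>>Clc1ccccc1[C:2]1=[CH:1][CH:5]=[CH:4][CH2:8][O:6]1`. On the left stands an open-chain ketone. C2 holds O6 by a double bond, and from C2 a chain of four carbons runs through C1, C5 and C4 to C8. Three double bonds, C2-O6, C5-C1 and C8-C4, stand in one unbroken run, each joined to the next by a single bond. C2 and C4 are drawn on the same side of the double bond C5-C1. On the right stands a closed ring of six atoms, five carbons and one oxygen, with the chlorophenyl group still on C2.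

The step drawn here, read from left to right, is a 6 pi electrocyclic ring closure.

The two ends of the run are O6 and C8. C8-O6 is the new bond, and it closes the ring. It is the one bond that forms, and no bond breaks as drawn. The other five bonds on the list change their order. C8-C4 drops to a single bond. C5-C1 drops to a single bond. C2-O6 drops to a single bond. C4-C5 rises to a double bond, and C1-C2 rises to a double bond. No hydrogen moves. C8 keeps both its hydrogens and becomes a ring methylene bonded to O6 and C4. O6 ends up with two single bonds, one to C2 and one to C8. C2 keeps the chlorophenyl group and stands between O6 and C1. The six atoms C1, C2, C4, C5, C8 and O6 carry all the bond changes, while the benzene ring and its chlorine keep their bonds as they are. Walking round the new ring from C2, the atoms come in the order O6, C8, C4, C5, C1 and back to C2.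

A bond's progress is the share made of its change in Wiberg bond order from end to end of the path; the energies, electronic, in the gas phase, at B3LYP-D3(BJ)/def2-SVP, count from the minimum at the reactant end of the path. This step's barrier is 16.7 kcal/mol and its reaction energy -5.0 kcal/mol. At the saddle point C8-O6 measures 1.97 Å (bond order 0.39). The forming bond has come 38% of its way at the saddle point; the 174 steps of its class computed alike show a median of 40%, eight of ten between 37% and 41%: this step lies at the lower edge of that span. Halved at the median of their reaction energies, -22.7 kcal/mol, these steps show a median of 41% at the saddle points of the more downhill half and of 39% in the other half: in this class the two halves do not part clearly; this step is of the less downhill half. Three classes computed alike, in the order of their median reaction energies, each with that median and with the median of how far the bonds have come at its saddle points: a 1,3-dipolar cycloaddition of an azomethine ylide to an alkene, 258 steps: -43.0 kcal/mol, 27%; this step's class, 174 steps: -22.7 kcal/mol, 40%; a 1,5-shift of an acyl group between the two oxygens of an enol ester of a 1,3-dicarbonyl compound, 73 steps: +0.3 kcal/mol, 50%.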